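`C/[N+:10]([CH2-:3])=[CH:5]\[C:9](C)=O.C1COC([C:6]#[CH:1])O1`

What does exchanging the group on C6 of the alkyne do to the barrier and the transition state of its ring closure with `[CH2-:3]/[N+:10](C)=[CH:5]/[C:9](C)=[O:2]`?

The single change is the group on C6. In the 1,3-dioxolan-2-yl member the alkyne is `[CH:1]#[C:6]C1OCCO1`, with the ring carbon between the two oxygens bonded to C6. In the cyanomethyl member it is `C#CCC#N`, with a methylene carbon bearing the cyano group in that place. The other partner stays unchanged: C3 carries the formal negative charge, N10 the formal positive charge, and C5, double-bonded to N10, bears the acetyl group. Drawn for the 1,3-dioxolan-2-yl member, the reaction is `C/[N+:10]([CH2-:3])=[CH:5]\[C:9](C)=O.C1COC([C:6]#[CH:1])O1>>C[N:10]1[CH2:3][C:6](C2OCCO2)=[CH:1][C@H:5]1[C:9](C)=O`. Two bonds form, C5-C1 and C3-C6. The product `C[C:9](=O)[C@@H:5]1[CH:1]=[C:6](C2OCCO2)[CH2:3][N:10]1C` holds a five-membered ring. The varied group therefore stands directly on an atom that gains a bond, while C1, at the other end of the triple bond, carries a hydrogen.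

How high is the barrier in each member? Unless something else is named, an energy here is an electronic energy at ωB97M-V/def2-TZVP on geometries from B3LYP-D3(BJ)/def2-SVP in the gas phase and a barrier is counted from the complex of the two partners. From the cyanomethyl member to the 1,3-dioxolan-2-yl member the barrier in electronic energy above the complex of the two partners at ωB97M-V/def2-TZVP//B3LYP-D3(BJ)/def2-SVP in the gas phase goes down by 2.0 kcal/mol, from 9.9 kcal/mol to 7.9 kcal/mol.

Now the two transition states, one at a time. The charges are IAO charges and the bond orders are of Wiberg's kind, in the IAO basis, at B3LYP-D3(BJ)/def2-SVP. The group stands on C6. The bond to ask about next is C3-C6, set against its partner C5-C1. Does either new bond run ahead of the other? At the transition state of the 1,3-dioxolan-2-yl member, C3-C6 and C5-C1 are about equally far along, and C3-C6 and C5-C1 are about equally far along at the transition state of the cyanomethyl member. And where on the path does the saddle point lie? In the calculation, the transition state is early in both members. Looking at the remaining reacting atoms and at the evenness of the bond changes, the two members are about the same in the mean share of their change in bond order that the two forming bonds have made, the charge on C5, the charge on C3, the charge on C1 and the synchronicity, all at the transition state.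

What charge sits on C6, the atom that carries the group? On this atom, the charge on C6 at the transition state of the cyanomethyl member, -0.08 e, is more positive than that at the transition state of the 1,3-dioxolan-2-yl member, -0.11 e.

Where does the step end? For the finished ring, the reaction energy in electronic energy between the minima at the two ends of the path at ωB97M-V/def2-TZVP//B3LYP-D3(BJ)/def2-SVP in the gas phase for the 1,3-dioxolan-2-yl member, -70.9 kcal/mol, is lower than that for the cyanomethyl member, -68.0 kcal/mol.

A last look goes to the method that produced the geometries. With that method, the calculation has a barrier of 9.4 kcal/mol in electronic energy above the complex of the two partners at B3LYP-D3(BJ)/def2-SVP in the gas phase for the cyanomethyl member. Beside it stands a barrier of 7.7 kcal/mol in electronic energy above the complex of the two partners at B3LYP-D3(BJ)/def2-SVP in the gas phase for the 1,3-dioxolan-2-yl member.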